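I start with what is drawn. In `[N-:5]=[N+:4]=[CH:8]S(=O)(=O)c1ccccc1` the carbon C8 carries a phenylsulfonyl group and one hydrogen, and it is double-bonded to N4. N4 bears the positive formal charge and is double-bonded to N5, the negatively charged end. In `[CH:6]#[C:2]C` the triple bond runs between C2 and C6. C2 carries the methyl group. C6 carries a hydrogen.

One reactant offers a chain of three atoms: C8, N4 and N5. The other offers two atoms: C2 and C6. These five atoms close a ring. Two bonds must form, and the triple bond can meet the chain two ways round. I name each way by what the methyl-bearing carbon binds.

On the substituted carbon at carbon path, C8-C2 forms and N5-C6 forms: `O=S(=O)(c1ccccc1)[CH:8]=[N+:4]=[N-:5].C[C:2]#[CH:6]>>C[C:2]1=[CH:6][N:5]=[N:4][C@@H:8]1S(=O)(=O)c1ccccc1`. The product is `C[C:2]1=[CH:6][N:5]=[N:4][C@@H:8]1S(=O)(=O)c1ccccc1`. On the substituted carbon at nitrogen path, C8-C6 forms and N5-C2 forms: `O=S(=O)(c1ccccc1)[CH:8]=[N+:4]=[N-:5].C[C:2]#[CH:6]>>C[C:2]1=[CH:6][C@@H:8](S(=O)(=O)c2ccccc2)[N:4]=[N:5]1`. The product is `C[C:2]1=[CH:6][C@@H:8](S(=O)(=O)c2ccccc2)[N:4]=[N:5]1`. On both paths C8-N4 drops to a single bond and C2-C6 drops to a double bond. The fork lies in which ends pair up.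

What would one expect from the structures alone? The forecaster reasoned that the sulfonyl group would make C8 the reactive end of the chain. The forecaster thought that the methyl group would push density toward C6, and that C6 would then be the natural partner for C8. The forecaster argued that the large phenylsulfonyl group would press against the methyl group if C8-C2 formed. The forecaster expected that C8-C6 would set those two groups across the ring from each other. It reasoned that both effects would point the same way. The forecaster expected that the substituted carbon at nitrogen path would have the lower barrier. It also guessed a size for the gap between the two barriers.

Unless something else is named, an energy here is an electronic energy at ωB97M-V/def2-TZVP on geometries from B3LYP-D3(BJ)/def2-SVP in the gas phase, and a barrier is counted from the separated molecules. Turning to the two barriers, the blind forecast that the substituted carbon at nitrogen path would have the lower barrier holds: the barrier in electronic energy above the separated molecules at ωB97M-V/def2-TZVP//B3LYP-D3(BJ)/def2-SVP in the gas phase on the substituted carbon at nitrogen path, 18.4 kcal/mol, is lower than that on the substituted carbon at carbon path, 19.6 kcal/mol. The blind forecast of 2.5 kcal/mol for the gap by which the substituted carbon at nitrogen path would lie below the other, both barriers taken in electronic energy above the separated molecules at ωB97M-V/def2-TZVP//B3LYP-D3(BJ)/def2-SVP in the gas phase, came out 1.3 kcal/mol too large, which counts as a hit.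

I fix the gap itself now. The barrier in electronic energy above the separated molecules at ωB97M-V/def2-TZVP//B3LYP-D3(BJ)/def2-SVP in the gas phase of the substituted carbon at carbon path lies 1.2 kcal/mol above that of the substituted carbon at nitrogen path. I commit to that ordering of the two saddle points. The substituted carbon at nitrogen path is favoured over the substituted carbon at carbon path, of the paths computed.

What do the two saddle points look like? I go to the forming bonds. The bond orders are of Wiberg's kind, in the IAO basis, at B3LYP-D3(BJ)/def2-SVP.

I take the optimised saddle point of the substituted carbon at carbon path. C8-C2 stands at 28% of its change in bond order at the transition state of the substituted carbon at carbon path, and N5-C6 stands at 25% of its change in bond order. At the transition state of the substituted carbon at carbon path, C8-C2 and N5-C6 are about equally far along.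

Now I take the saddle point of the substituted carbon at nitrogen path. C8-C6 stands at 29% of its change in bond order at the transition state of the substituted carbon at nitrogen path, and N5-C2 stands at 22% of its change in bond order.

I set the two side by side. The mean share of their change in bond order that the two forming bonds have made at the transition state of the substituted carbon at nitrogen path, 25%, and that at the transition state of the substituted carbon at carbon path, 26%, are about the same. Where do they stand along the way from reactants to product? The transition state is early in both paths. And how evenly do the two forming bonds share the work at each saddle point? The synchronicity at the transition state of the substituted carbon at carbon path, 0.94, is larger than that at the transition state of the substituted carbon at nitrogen path, 0.85.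

Now the two products. The reaction energy in electronic energy between the separate, relaxed molecules of the two sides at ωB97M-V/def2-TZVP//B3LYP-D3(BJ)/def2-SVP in the gas phase on the substituted carbon at nitrogen path, -56.3 kcal/mol, is lower than that on the substituted carbon at carbon path, -55.2 kcal/mol.

One more pair of barriers remains. The barrier in electronic energy above the separated molecules at B3LYP-D3(BJ)/def2-SVP in the gas phase on the substituted carbon at nitrogen path, 12.3 kcal/mol, and that on the substituted carbon at carbon path, 13.1 kcal/mol, are about the same.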